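Start at the reactant end of the path, with every bond of the bicycle still in place. The step as drawn is `CO[C@@:2]12[CH:4]=[CH:1][C@@H:8]([C:7](=O)[O:5]1)[CH:9]=[C:3]2C(C)=O>>CO[c:2]1[cH:4][cH:1][cH:8][cH:9][c:3]1C(C)=O.O=[C:7]=[O:5]`. As drawn, from left to right, this step is a retro-Diels-Alder loss of carbon dioxide from the bicyclic adduct of a 2-pyrone and an alkyne.

Read the left side the way you read any drawing on the bench. Two bridgehead carbons, C2 and C8, are joined by three bridges. C2 carries the methoxy group and C8 carries a hydrogen. One bridge is C4 and C1, drawn with a double bond between them. A second bridge is C3 and C9, also drawn with a double bond, and C3 carries the acetyl group. The third bridge is O5 and C7: O5 is bonded to C2, C7 is bonded to C8, and C7 also carries a carbonyl oxygen, so this bridge is a cyclic ester link. Each pair of bridges makes a six-membered ring.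

On the right side the ester bridge has gone off as carbon dioxide. The carbon ring that remains is a benzene ring, with the methoxy group on C2 and the acetyl group on the neighbouring C3. Two bonds break to get there, C8-C7 and C2-O5. O5-C7 rises to a double bond in the carbon dioxide. Neither the methoxy group nor the acetyl group loses a bond in the drawing. A chemist wants three things from the path: how high the climb is, where the transition state lies, and in what order the two bonds go.

Now to the path itself. Unless something else is named, an energy here is an electronic energy at B3LYP-D3(BJ)/def2-SVP in the gas phase, and a barrier is counted from the minimum at the reactant end of the path. By bond order is meant the Wiberg bond order in the IAO basis, by charge the IAO charge.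

The two bonds to watch are C8-C7 and C2-O5: 4% into the stretch of the path in which the bonds change, the electronic energy at B3LYP-D3(BJ)/def2-SVP in the gas phase stands at 2.4 kcal/mol above the minimum at the reactant end of the path; C8-C7 is 1.57 Å long (bond order 0.87), C2-O5 is 1.61 Å long (0.73).

Where does the transition state lie? The transition state lies at 30% of the stretch of the path in which the bonds change.

How high is the climb to that point? The calculation finds a barrier in electronic energy above the minimum at the reactant end of the path at B3LYP-D3(BJ)/def2-SVP in the gas phase that comes to 6.6 kcal/mol. Beside it stands a barrier in electronic energy above the minimum at the reactant end of the path at ωB97M-V/def2-TZVP//B3LYP-D3(BJ)/def2-SVP in the gas phase that comes to 10.4 kcal/mol.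

Do C8-C7 and C2-O5 break together, or one after the other? Along the path C8-C7 lags behind C2-O5. C2-O5 reaches half of its change at 32% of the stretch of the path in which the bonds change; C8-C7 reaches half of its change at 54% of that stretch. Along the path the bonds change in one stage.

Now C2-O5 and C8-C7 once more: 51% into the stretch of the path in which the bonds change, the electronic energy at B3LYP-D3(BJ)/def2-SVP in the gas phase stands at 2.2 kcal/mol above the minimum at the reactant end of the path; C8-C7 is 1.85 Å long (bond order 0.49), C2-O5 is 2.09 Å long (0.19). The point at 51% of that stretch is not the path's end: its energy stands 55.2 kcal/mol above the minimum at the product end of the path. For the whole step, the calculation arrives at a reaction energy of -53.0 kcal/mol in electronic energy between the minima at the two ends of the path at B3LYP-D3(BJ)/def2-SVP in the gas phase.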